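Read from the drawn structures, partner A is `[O-:2][N+:3]#[C:4]Br`, which bears O2, N3 and C4, and partner B is `CO[C:5]1=[CH:7]CCCC1`, which bears C5 and C7. In partner A a bromine sits on C4, which is triply bonded to the positively charged N3, and N3 carries the negatively charged O2. In partner B the double bond C5-C7 lies in a six-membered ring; C5 bears a methoxy group, while C7 bears one hydrogen. The product `CO[C@:5]12CCCC[C@H:7]1[O:2][N:3]=[C:4]2Br` shows what has to happen. C4-C5 forms and O2-C7 forms, which closes a new ring fused to the carbocycle. C4-N3 drops to a double bond, and C5-C7 drops to a single bond. The methoxy-bearing carbon ends up joined to the bromine-bearing carbon, and the oxygen terminus to the ring carbon with the hydrogen.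

Several questions are left open by the drawing. How long are the two new bonds at the saddle point, and how far has each come? Where between the two ends of the path does that point lie? Which partner hands charge to the other?

In the optimised saddle point the reacting atoms form a ring of five atoms, with C4-C5 at 2.28 Å and O2-C7 at 2.41 Å at the transition state. For what follows, charges are IAO charges and bond orders are Wiberg bond orders in the IAO basis. On the extent of bonding, the bond order of C4-C5 at the transition state, 0.25, and that of O2-C7, 0.20, are about the same. Expressed as progress, on average the two forming bonds stand at 24% of their change in bond order at the transition state. The calculation also finds that the path has a single stage, and this is an early transition state. The motion across the saddle point has a single imaginary frequency of 376i cm-1.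

On the direction of electron flow, partner B has given up 0.15 e of charge at the transition state. At C7 this appears as -0.25 e on C7 at the reactant end of the path against -0.16 e on C7 at the transition state.

How high, then, is the barrier? For the energies, the level is B3LYP-D3(BJ)/def2-SVP in the gas phase and the energies are given in electronic energy, unless something else is named; a barrier is counted from the separated molecules. The functional matters to the answer: on the geometries optimised at B3LYP-D3(BJ)/def2-SVP, the saddle point's and those of the minima on both sides, the barrier in electronic energy above the separated molecules in the gas phase comes to 10.6 kcal/mol at B3LYP-D3(BJ)/def2-SVP, 14.9 kcal/mol at M06-2X/6-31G(d), 16.4 kcal/mol at ωB97M-V/def2-TZVP and 16.3 kcal/mol at ωB97X-D/def2-SVP. As to the medium, going from the gas phase to a conductor-like polarizable continuum model of acetonitrile at B3LYP-D3(BJ)/def2-SVP, in electronic energy, raises the barrier, counted from the separated molecules, by 1.5 kcal/mol. The step ends with a reaction energy of -46.6 kcal/mol in electronic energy between the separate, relaxed molecules of the two sides at B3LYP-D3(BJ)/def2-SVP in the gas phase. With the geometries unchanged, a better level, ωB97M-V/def2-TZVP, gives this step a reaction energy of -54.3 kcal/mol.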